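The azide `C=CC[N:8]=[N+:2]=[N-:4]` carries an allyl group on N8, the chain nitrogen bonded to a methylene carbon; N2, in the middle of the azide chain, bears a formal positive charge, and the end atom N4 bears a formal negative charge. The alkyne `c1coc(C[C:9]#[CH:5])n1` has a hydrogen on its end carbon C5, and its inner carbon C9 carries a methylene group, which is linked to the oxazole ring at the ring carbon between oxygen and nitrogen. The product is `C=CC[n:8]1[n:2][n:4][cH:5][c:9]1Cc1ncco1`. The step drawn here, read from left to right, is a 1,3-dipolar cycloaddition of an azide to an alkyne. Two new bonds stand on the product side: N8-C9 and N4-C5. Each joins one end of the azide chain to one carbon of the alkyne. No bond is gone as drawn: N2-N4, a double bond in the azide, and C9-C5, a triple bond in the alkyne, both stand in the product as bonds of the new ring. The product holds a five-membered triazole ring and is drawn with no formal charges. The allyl group on N8 and the methylene group on C9 stand on neighbouring ring atoms. The energies are electronic, in the gas phase; each reaction energy is taken between the separate, relaxed molecules of the two sides; the geometries come from B3LYP-D3(BJ)/def2-SVP and stay the same at both levels. This step's reaction energy reads -74.6 kcal/mol at M06-2X/def2-TZVP and -78.1 kcal/mol at ωB97M-V/def2-TZVP: the reaction energy shifts by -3.5 kcal/mol. Over 427 counted steps of this class, the shift has a median of -3.5 kcal/mol, eight of ten from -4.5 kcal/mol to -3.1 kcal/mol; this step is among those counted and lies inside that span. Given a further step of the class, the reaction energy at ωB97M-V/def2-TZVP is estimated as the one at M06-2X/def2-TZVP less 3.5 kcal/mol, allowing 1.0 kcal/mol, as far as that span reaches from the median; it is the shift's spread that the margin measures: how near either level comes to the true value is another matter. On this step -74.6 kcal/mol less 3.5 kcal/mol gives -78.1 kcal/mol, which is the value computed at ωB97M-V/def2-TZVP to the tenth.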